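Notes to self on what one barrier means. Start with the drawing: `CC(=O)O[C:3]1=[CH:9][CH2:8][O:6][S@@:1](=O)[CH2:4]1>>CC(=O)O[C:3]([CH:9]=[CH2:8])=[CH2:4].O=[S:1]=[O:6]`. The left side is a six-membered ring made of S1, O6, C8, C9, C3 and C4. The ester group hangs on C3 through its oxygen, and C3 carries the ring double bond to C9. C4 is a methylene between C3 and S1. C8 is a methylene between C9 and O6. S1 carries one further oxygen outside the ring.

Two bonds break, C4-S1 and C8-O6. C3-C9 drops to a single bond. C4-C3 rises to a double bond, and so does C9-C8. O6-S1 rises to a double bond as well. The transition state has a ring of six reacting atoms and is endo.

As drawn, from left to right, this step is a retro-hetero-Diels-Alder loss of sulfur dioxide from a sultine to a diene.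

The forecaster judged that the carbon-sulfur bond at C4 would be long and polarisable. It reasoned that the neighbouring sulfur should weaken the oxygen-carbon bond at C8. The diene would gain full conjugation. The ester group on C3 was expected to help the transition state only slightly. The forecaster concluded that the barrier should lie below that of sulfur dioxide loss from a saturated sulfone. For the whole step, the new pi bonds and the freed sulfur dioxide were expected to repay the lost carbon-sulfur and carbon-oxygen bonds largely but not fully. The forecaster reasoned that the unstable starting ring should keep the step only mildly uphill.

Before any energy, the convention: barriers are counted from the reactant at its lowest located minimum; unless something else is named they are given in electronic energy, in the gas phase, at ωB97M-V/def2-TZVP//B3LYP-D3(BJ)/def2-SVP. The calculation gives a barrier of 24.9 kcal/mol in electronic energy above the reactant at its lowest located minimum at ωB97M-V/def2-TZVP//B3LYP-D3(BJ)/def2-SVP in the gas phase. As for the height of this saddle point, the blind forecast of 24.0 kcal/mol for the barrier in electronic energy above the reactant at its lowest located minimum at ωB97M-V/def2-TZVP//B3LYP-D3(BJ)/def2-SVP in the gas phase lies 0.9 kcal/mol under the calculated value and counts as a hit.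

Now the zero. The reactant end of the path is a starting point of its own, and from there the calculation has a barrier of 24.8 kcal/mol in electronic energy above the minimum at the reactant end of the path at ωB97M-V/def2-TZVP//B3LYP-D3(BJ)/def2-SVP in the gas phase.

Next the method, with the structures left untouched: with the saddle point and the minima on both sides kept as optimised at B3LYP-D3(BJ)/def2-SVP, the barrier in electronic energy above the reactant at its lowest located minimum in the gas phase comes to 20.2 kcal/mol at B3LYP-D3(BJ)/def2-SVP, 25.8 kcal/mol at ωB97X-D/6-311+G(d,p), 27.9 kcal/mol at ωB97X-D/def2-SVP and 24.9 kcal/mol at ωB97M-V/def2-TZVP. Set against the geometry's own level, in electronic energy in the gas phase, the change from B3LYP-D3(BJ)/def2-SVP to ωB97X-D/6-311+G(d,p)//B3LYP-D3(BJ)/def2-SVP raises the barrier, counted from the reactant at its lowest located minimum, by 5.6 kcal/mol. Likewise, in electronic energy in the gas phase, the change from B3LYP-D3(BJ)/def2-SVP to ωB97X-D/def2-SVP//B3LYP-D3(BJ)/def2-SVP raises the barrier, counted from the reactant at its lowest located minimum, by 7.7 kcal/mol.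

Last, where the step leads. The path ends with a reaction energy in electronic energy between the minima at the two ends of the path at ωB97M-V/def2-TZVP//B3LYP-D3(BJ)/def2-SVP in the gas phase that comes to 6.2 kcal/mol. The calculation also has a reaction energy in electronic energy between the minima at the two ends of the path at B3LYP-D3(BJ)/def2-SVP in the gas phase that comes to 7.0 kcal/mol. The last figure is a reaction energy in electronic energy between the separate, relaxed molecules of the two sides at ωB97M-V/def2-TZVP//B3LYP-D3(BJ)/def2-SVP in the gas phase that comes to 10.6 kcal/mol. The blind forecast of 4.0 kcal/mol for the reaction energy in electronic energy between the separate, relaxed molecules of the two sides at ωB97M-V/def2-TZVP//B3LYP-D3(BJ)/def2-SVP in the gas phase lies 6.6 kcal/mol under the calculated value.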